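As drawn in `COC(=O)[C:7]#[N+:3][S-:9].CC(C)(C)[C:1]#[CH:4]>>COC(=O)[c:7]1[n:3][s:9][c:1](C(C)(C)C)[cH:4]1`, the methyl ester group sits directly on C7 and the tert-butyl group directly on C1, while C4 carries a hydrogen. The step drawn here, read from left to right, is a 1,3-dipolar cycloaddition of a nitrile sulfide to an alkyne.

The nitrile sulfide `COC(=O)[C:7]#[N+:3][S-:9]` offers a chain of three atoms: C7, N3 and S9. C7 is joined to N3 by a triple bond, and N3 is joined to S9 by a single bond. N3 carries the formal positive charge and S9 the formal negative charge. Beyond the chain, C7 has the carbonyl carbon of the ester as its neighbour, and that carbon carries a methoxy group. The alkyne `[CH:4]#[C:1]C(C)(C)C` has a triple bond between C1 and C4. C1 is attached to a carbon bearing three methyl groups, and C4 is the terminal carbon of the alkyne.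

The two ends of the chain, C7 and S9, are the atoms that meet the alkyne. Two bonds form: C7-C4 joins the ester-bearing carbon to the hydrogen-bearing alkyne carbon, and S9-C1 joins the sulfur to the carbon with the tert-butyl group. No bond breaks. C7-N3 and C4-C1 are drawn as triple bonds on the left and as ring bonds on the right.

New in `COC(=O)[c:7]1[cH:4][c:1](C(C)(C)C)[s:9][n:3]1` is a five-membered ring of C7, N3, S9, C1 and C4, drawn without formal charges; C7 bears the ester group, C1 the tert-butyl group and C4 its hydrogen.

Barriers from the separated molecules, in electronic energy, in the gas phase, on geometries optimised at B3LYP-D3(BJ)/def2-SVP. This step's barrier is 2.5 kcal/mol at B3LYP-D3(BJ)/def2-SVP and 6.0 kcal/mol at B3LYP-D3(BJ)/def2-TZVP: it moves by +3.5 kcal/mol. Of its class 298 steps are computed alike: for them that move has a median of +2.4 kcal/mol, and eight of ten lie between +1.8 kcal/mol and +3.4 kcal/mol: this step lies over the upper end of that span. In eight of ten or more of these steps the class's median, added to the barrier at B3LYP-D3(BJ)/def2-SVP, gave the barrier at B3LYP-D3(BJ)/def2-TZVP to within 1.0 kcal/mol: on a next step of the class computed alike allow for that much. On this step itself 2.5 kcal/mol with the median added gives 4.9 kcal/mol, 1.1 kcal/mol from the 6.0 kcal/mol at B3LYP-D3(BJ)/def2-TZVP: outside that allowance.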